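In `C[C:7]1=[C:3](c2ccc([N+](=O)[O-])cc2)[CH2:5][CH:2]=[CH:11][CH2:1]1>>C[c:7]1[c:3](-c2ccc([N+](=O)[O-])cc2)[cH:5][cH:2][cH:11][cH:1]1.[H][H]`, H5-C5 and C1-H1 have to break and H5-H1 has to form. As drawn, from left to right, this step is a loss of dihydrogen from a cyclohexa-1,4-diene to an arene.

What is the reactant? It is a six-membered carbon ring in which the atoms run C7, C3, C5, C2, C11, C1, and C1 is bonded back to C7. The ring holds two double bonds, C3-C7 and C11-C2. The two ring methylene carbons, C5 and C1, separate them on either side.

What sits at the reacting atoms? C5 bears H5 and a second hydrogen, and its ring neighbours are C3 and C2. C1 bears H1 and a second hydrogen, and its ring neighbours are C7 and C11. These two carbons stand opposite each other in the ring, with two ring atoms between them on each path.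

What sits on the remaining ring atoms? C3 bears a phenyl ring, which carries a nitro group at the position opposite its link to C3. C7 bears a methyl group. C2 and C11 bear one hydrogen each.

Which ring bonds change? C5-C3 and C5-C2 are single as drawn, and each gains double-bond character. C7-C1 and C1-C11 are also single as drawn, and each gains double-bond character. C3-C7 and C11-C2 each drop from a double bond to a ring bond of the arene.

What comes out? The products are `C[c:7]1[cH:1][cH:11][cH:2][cH:5][c:3]1-c1ccc([N+](=O)[O-])cc1` and `[H][H]`. New in the first is a benzene ring made of the six labelled carbons, in which C5 and C1 now bear one hydrogen each. New in the second is the bond H5-H1.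

B3LYP-D3(BJ)/def2-SVP for energies, geometries and harmonic frequencies alike, an ideal gas at 298.15 K and 1 atm; in this class one molecule passes through the saddle point, and barriers count from the reactant at its lowest located minimum. From electronic to Gibbs free energy a barrier adds three changes: zero-point energy, thermal enthalpy, and entropy times minus the temperature. A correction of -3.5 kcal/mol leads from 45.6 kcal/mol in electronic energy to 42.1 kcal/mol in free energy. Four in five of 74 counted reactions of the class show a correction from -4.3 kcal/mol to -3.5 kcal/mol, median -4.0 kcal/mol; here it lies at the upper end of that range. A margin of 0.5 kcal/mol around the electronic barrier less 4.0 kcal/mol took in at least four in five of these reactions: keep it for a further reaction. For this reaction the median correction gives 41.6 kcal/mol, the computed barrier 42.1 kcal/mol: a gap of 0.5 kcal/mol, inside the margin.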